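`C=C[C:5]#[N+:9][O-:1].C[C:7](C)=[CH:8]Cl`

Question: for the addition of a nitrile oxide to a chlorinated alkene, how high is the barrier, how long are the two new bonds at the transition state, and where on the path does that transition state lie?

The forecaster thought at once of a dipolar cycloaddition that would close a five-membered ring. It reasoned that the barrier would be set by the distortion of both molecules toward the ring geometry and by how well the two ends match. The forecaster argued that the two methyl groups on C7 should make that carbon the one that best bears positive charge, so that C8 would be the end which the nitrile carbon C5 should want to bond to. In the forecaster's view the addition as drawn would run against that wish, since C5 would have to approach the carbon with the two methyl groups while O1 would take the chlorinated carbon. It reasoned that this mismatch should push the barrier above what a nitrile oxide would show toward a simple alkene, and that the vinyl group on C5 would add a further cost of delocalization. For the geometry the forecaster expected C5-C7 to be the long contact and O1-C8 the short one. The forecaster concluded that the transition state would sit in the middle of the path, because both distances should still be beyond bonding range and the ring would be only partly closed.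

Now the structures themselves. The reaction is `C=C[C:5]#[N+:9][O-:1].C[C:7](C)=[CH:8]Cl>>C=C[C:5]1=[N:9][O:1][C@H:8](Cl)[C:7]1(C)C`, and partner A is `C=C[C:5]#[N+:9][O-:1]`, which bears O1, C5 and N9, and partner B is `C[C:7](C)=[CH:8]Cl`, which bears C7 and C8. C5-C7 forms and O1-C8 forms. The product `C=C[C:5]1=[N:9][O:1][C@H:8](Cl)[C:7]1(C)C` contains a ring of five atoms, made of C5, N9, O1, C8 and C7, with the chlorine on C8, the two methyl groups on C7 and the vinyl group on C5. In the drawn structures C5-N9 drops to a double bond and C7-C8 drops to a single bond.

The geometry of the saddle point comes next, where the reacting atoms form a ring of five atoms. The optimised structure has a single imaginary frequency of 433i cm-1. The carbon-carbon contact is found as C5-C7 at 2.19 Å at the transition state, to be set beside C5-C7 at 1.53 Å at the product end of the path. The blind forecast of 2.35 Å for C5-C7 at the transition state was 0.16 Å too long. The oxygen-carbon contact appears as O1-C8 at 2.33 Å, against O1-C8 at 1.40 Å at the product end of the path. On this second distance, the blind forecast of 2.15 Å for O1-C8 at the transition state was 0.18 Å too short.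

How far have the bonds changed at that point? For what follows, bond orders are Wiberg bond orders in the IAO basis, at B3LYP-D3(BJ)/def2-SVP. The calculation finds that C5-C7 has covered 33% of the way to its product bond order at the transition state, and that O1-C8 has covered 22% of the way to its product bond order. Among the bonds already present in the two partners there are C5-N9 with a bond order of 2.01 and C7-C8 with a bond order of 1.54. Over the two new bonds, on average the two forming bonds stand at 28% of their change in bond order. As to the place of the saddle point on the path, the blind forecast that the transition state would be central does not hold: this is an early transition state.

What remains is the energy. The convention is stated once: the level is M06-2X/def2-TZVP//B3LYP-D3(BJ)/def2-SVP in the gas phase and the energies are given in electronic energy, unless something else is named; a barrier is counted from the separated molecules. The cost of bending each partner into its shape at the saddle point can be split off at the level of the geometry, where the 21.6 kcal/mol of electronic energy to distort partner A, the 8.6 kcal/mol of electronic energy to distort partner B and the electronic interaction energy of -15.6 kcal/mol between them add up to the barrier of 14.6 kcal/mol in electronic energy above the separated molecules at B3LYP-D3(BJ)/def2-SVP in the gas phase. The product side lies at a -44.4 kcal/mol reaction energy in electronic energy between the separate, relaxed molecules of the two sides at M06-2X/def2-TZVP//B3LYP-D3(BJ)/def2-SVP in the gas phase. As for the surroundings, going from the gas phase to the SMD (solvation model based on density) continuum model of acetonitrile at B3LYP-D3(BJ)/def2-SVP, in electronic energy, raises the barrier, counted from the separated molecules, by 1.2 kcal/mol. The answer to the first part of the question is a barrier of 22.8 kcal/mol in electronic energy above the separated molecules at M06-2X/def2-TZVP//B3LYP-D3(BJ)/def2-SVP in the gas phase. The blind forecast of 18.0 kcal/mol for the barrier in electronic energy above the separated molecules at M06-2X/def2-TZVP//B3LYP-D3(BJ)/def2-SVP in the gas phase was 4.8 kcal/mol too low.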